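A: Begin with what the forecaster could see: the drawn reactant `NC1=C(N)C(=O)N=N1`, the drawn product `NC(=C=O)C1(N)N=N1`, the list of bonds that change, and the method and medium to be used. It saw no energy, no distance, no bond order.

B: Then read me the structures as drawn.

A: With labels the step is `N[C:9]1=[C:4](N)[C:5](=O)[N:8]=N1>>N[C:9]1([C:4](N)=[C:5]=O)N=[N:8]1`. N8 is bonded to the carbonyl carbon C5 and to the neighbouring ring nitrogen. C5-N8 breaks and C9-N8 forms, so N8 ends up in a three-membered ring with C9 and the other nitrogen. C9-C4 drops to a single bond and C5-C4 rises to a double bond, which leaves a ketene group hanging on the small ring.

B: How did the forecast reach its barrier?

A: The forecaster reasoned that a flat, conjugated ring carrying two amino groups would be given up for a small ring and a ketene. It thought the amino group on C9 would stop feeding the carbonyl group once C9 became saturated. The help that the two amino groups could still give was expected to weigh little against that cost, so a very costly climb was expected.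

B: And the geometry of the saddle point?

A: The forecaster argued that a product lying high above the reactant should impose its own look on the transition state. The bond from C5 to N8 was expected to be already stretched, and the forecaster pictured the new bond to C9 as close to its final length, with the ketene largely developed.

B: Now the calculation. What kind of saddle point is it?

A: The reacting atoms form a ring of four atoms, the optimised structure has a single imaginary frequency of 397i cm-1, and the path runs in one stage.

B: Take the forming bond.

A: Its product value is a C9-N8 distance of 1.45 Å at the product end of the path. At the saddle point the calculation finds a C9-N8 distance of 1.85 Å at the transition state. On that length, the forecast of 1.82 Å for C9-N8 came out 0.03 Å too short, which counts as a hit. Even so, the bond is longer at the saddle point than the forecaster's description of it as close to its final length would suggest.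

B: And the breaking one?

A: It starts from a C5-N8 distance of 1.54 Å at the reactant end of the path. The saddle point shows a C5-N8 distance of 2.44 Å at the transition state. The forecast of 2.05 Å for C5-N8 came out 0.39 Å too short.

B: Distances are one yardstick. How far have the bonds come in bond order?

A: A word on definitions: the bond orders are of Wiberg's kind, in the IAO basis and the charges are IAO charges, at B3LYP-D3(BJ)/def2-SVP. By that yardstick C9-N8 has covered 51% of the way to its product bond order at the transition state, while C5-N8 has covered 85% of the way to its product bond order. The carbon skeleton shows C9-C4 with a bond order of 1.04 and C5-C4 with a bond order of 1.53.

B: Averaged over the two?

A: On average the two forming and breaking bonds stand at 68% of their change in bond order. As to where the saddle point lies on the path, the blind forecast that the transition state would be late holds: this is a late transition state.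

B: Which bond carries the motion across the top?

A: Of the stretching of the two forming and breaking bonds in the imaginary mode, C9-N8 makes up 79%.

B: That leaves the energies. State the convention.

A: For the energies, what follows is electronic energy at ωB97M-V/def2-TZVP on geometries from B3LYP-D3(BJ)/def2-SVP in the gas phase wherever nothing else is named, with each barrier counted from the minimum at the reactant end of the path. Between the two minima the calculation has a reaction energy in electronic energy between the minima at the two ends of the path at ωB97M-V/def2-TZVP//B3LYP-D3(BJ)/def2-SVP in the gas phase that comes to 34.5 kcal/mol.

B: And the height of the climb?

A: The geometry's own method yields a barrier of 53.4 kcal/mol in electronic energy above the minimum at the reactant end of the path at B3LYP-D3(BJ)/def2-SVP in the gas phase. A second functional on the same structures yields a barrier of 54.8 kcal/mol in electronic energy above the minimum at the reactant end of the path at M06-2X/def2-TZVP//B3LYP-D3(BJ)/def2-SVP in the gas phase. The reference method comes to a barrier of 54.3 kcal/mol in electronic energy above the minimum at the reactant end of the path at ωB97M-V/def2-TZVP//B3LYP-D3(BJ)/def2-SVP in the gas phase. Against this value, the blind forecast of 60.0 kcal/mol for the barrier in electronic energy above the minimum at the reactant end of the path at ωB97M-V/def2-TZVP//B3LYP-D3(BJ)/def2-SVP in the gas phase came out 5.7 kcal/mol too high.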